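How high is the barrier for this addition, and how far does the number differ from one level of theory to another?

Start with the bonds in `FC(F)(F)[C:1]#[N+:4][S-:9].C[N:6]=[CH2:8]>>C[N:6]1[S:9][N:4]=[C:1](C(F)(F)F)[CH2:8]1`. C1-C8 forms and S9-N6 forms. C8-N6 drops to a single bond, and C1-N4 is drawn triple on the left and double on the right. No bond breaks in the drawing. C8 is the methylene end of `[CH2:8]=[N:6]C`, the trifluoromethyl group stays on C1, and the methyl group stays on N6. The product `C[N:6]1[CH2:8][C:1](C(F)(F)F)=[N:4][S:9]1` is a ring of five atoms, with S9 bonded to both N4 and N6.

The step drawn here, read from left to right, is a 1,3-dipolar cycloaddition of a nitrile sulfide to an imine. This way round is one of two ways in which these two partners could add; calculation alone does not settle which way such partners take in an experiment.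

Now to the energies. The saddle point and the minima on both sides were optimised at B3LYP-D3(BJ)/def2-SVP, and each other level here is a single point on those geometries. How high does the saddle point stand at the geometry's own level? What do the two single points give for it? And what happens to the reaction energy at each?

What follows is electronic energy at B3LYP-D3(BJ)/def2-SVP in the gas phase, with each barrier counted from the separated molecules, wherever nothing else is named. The saddle point itself carries a 5.7 kcal/mol barrier at B3LYP-D3(BJ)/def2-SVP in the gas phase, in electronic energy, above the separated molecules. The first single point brings a 12.4 kcal/mol barrier at B3LYP/def2-SVP//B3LYP-D3(BJ)/def2-SVP in the gas phase, in electronic energy, above the separated molecules. The second single point brings a 10.5 kcal/mol barrier at ωB97M-V/def2-TZVP//B3LYP-D3(BJ)/def2-SVP in the gas phase, in electronic energy, above the separated molecules.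

Next come the reaction energies, taken in the same order. The step from the two molecules to the ring comes out with a reaction energy of -39.6 kcal/mol at B3LYP-D3(BJ)/def2-SVP in the gas phase, in electronic energy, between the separate, relaxed molecules of the two sides. The first single point gives a reaction energy of -32.6 kcal/mol at B3LYP/def2-SVP//B3LYP-D3(BJ)/def2-SVP in the gas phase, in electronic energy, between the separate, relaxed molecules of the two sides. The second gives a reaction energy of -50.5 kcal/mol at ωB97M-V/def2-TZVP//B3LYP-D3(BJ)/def2-SVP in the gas phase, in electronic energy, between the separate, relaxed molecules of the two sides.

Finally, place each single point beside the geometry's own level, again in that order. For the first one, set against B3LYP-D3(BJ)/def2-SVP, B3LYP/def2-SVP//B3LYP-D3(BJ)/def2-SVP raises the barrier, counted from the separated molecules, by 6.7 kcal/mol; both barriers are in electronic energy in the gas phase. For the second one, set against B3LYP-D3(BJ)/def2-SVP, ωB97M-V/def2-TZVP//B3LYP-D3(BJ)/def2-SVP raises the barrier, counted from the separated molecules, by 4.8 kcal/mol; both barriers are in electronic energy in the gas phase.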